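`O=[C:4]=[CH:2]Cl.FC(F)(F)c1cccc([CH:1]=[O:5])c1>>O=[C:4]1[C@H:2](Cl)[C@@H:1](c2cccc(C(F)(F)F)c2)[O:5]1`

`O=[C:4]=[CH:2]Cl.C1CC([CH:1]=[O:5])C1>>O=[C:4]1[C@H:2](Cl)[C@@H:1](C2CCC2)[O:5]1`

One class holds both reactions shown: taken from left to right as drawn, either one is a [2+2] cycloaddition of a ketene with a carbonyl compound to a beta-lactone.

One group is exchanged between the two reactions: the group on C1 is a 3-(trifluoromethyl)phenyl ring in the 3-(trifluoromethyl)phenyl member and a cyclobutyl ring in the cyclobutyl member. The left-hand side of each reaction holds two molecules. One, shared by both members, is the ketene `O=[C:4]=[CH:2]Cl`, in which C2 carries the chlorine atom and a double bond to C4, and C4 carries a double bond to its oxygen. The other is an aldehyde with C1 double-bonded to O5: `[O:5]=[CH:1]c1cccc(C(F)(F)F)c1` in the 3-(trifluoromethyl)phenyl member, `[O:5]=[CH:1]C1CCC1` in the cyclobutyl member. The right-hand side of each reaction is one molecule, a beta-lactone: `O=[C:4]1[O:5][C@H:1](c2cccc(C(F)(F)F)c2)[C@H:2]1Cl` and `O=[C:4]1[O:5][C@H:1](C2CCC2)[C@H:2]1Cl`, respectively. Its ring has four atoms. In both members, that ring runs through C4, C2, C1 and O5 and back to C4. C2-C1 and C4-O5 are new bonds, present on the right-hand side alone. C2-C4 drops to a single bond, and C1-O5 drops to a single bond. The changed group stands directly on C1 on both sides: on an aldehyde carbon on the left, and on the right on a ring carbon bonded to C2 and O5. In the cyclobutyl member, one carbon of the cyclobutyl ring is bonded to C1, and the remaining carbons of that ring lie further off. In the 3-(trifluoromethyl)phenyl member, one carbon of the phenyl ring is bonded to C1, and the trifluoromethyl group lies further off, meta to that carbon.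

Neither the kind of energy nor the medium changes: each number is an electronic reaction energy in the gas phase; a reaction energy is, for both members, the difference between the separate, relaxed molecules of the two sides, left-hand side subtracted from right-hand side; at neither level is a structure relaxed again: reactants and products stand as optimised at B3LYP-D3(BJ)/def2-SVP; reaction energies are ranked with their signs, the more negative being the lower, and not ranked at 1.0 kcal/mol or less apart. The reaction energies at B3LYP-D3(BJ)/def2-SVP are -33.1 kcal/mol (the 3-(trifluoromethyl)phenyl member) and -39.0 kcal/mol (the cyclobutyl member); the difference comes to 5.9 kcal/mol, and the lower value belongs to the cyclobutyl member. The 3-(trifluoromethyl)phenyl member has a reaction energy of -27.8 kcal/mol at B3LYP-D3(BJ)/def2-TZVP, the cyclobutyl member one of -32.9 kcal/mol: a difference of 5.1 kcal/mol, and the cyclobutyl member lies lower. Run the cyclobutyl member's reaction forwards and the 3-(trifluoromethyl)phenyl member's backwards, on paper: the energy of that exchange is the cyclobutyl member's reaction energy less the 3-(trifluoromethyl)phenyl member's. As the level changes, the 3-(trifluoromethyl)phenyl member's reaction energy shifts by +5.3 kcal/mol, the cyclobutyl member's by +6.1 kcal/mol; the difference was -5.9 kcal/mol and becomes -5.1 kcal/mol: a change of 0.8 kcal/mol. For 461 pairs from 357 reactions of the class, a reaction energy shifts by 6.2 kcal/mol in the median, a difference by 0.4 kcal/mol (sizes only); eight in ten differences change by 1.1 kcal/mol at most; a lower member can be named at B3LYP-D3(BJ)/def2-SVP in 393 pairs: at B3LYP-D3(BJ)/def2-TZVP the same member is lower in 382, the other in none, and the call is too close in 11; this pair is part of that count. Looking ahead to the next pair of this class, the difference at B3LYP-D3(BJ)/def2-TZVP can be put equal to the one at B3LYP-D3(BJ)/def2-SVP, a rule that is off by 1.1 kcal/mol or less eight times out of ten; the lower member stays the lower in 382 of 393 pairs that can be ranked; one reaction energy alone shifts by 6.2 kcal/mol in the median, at least double the 0.4 kcal/mol of a difference; the counts compare one setting with the other and give no verdict on either level. This pair's own difference changes by 0.8 kcal/mol between the two settings, within the rule's 1.1 kcal/mol; the ranking is the same both times: the cyclobutyl member lies lower at B3LYP-D3(BJ)/def2-SVP and at B3LYP-D3(BJ)/def2-TZVP.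

How often such an estimate holds was counted on some computed cases of the class; for further cases it may hold less often.

On the same geometries the more reliable ωB97M-V/def2-TZVP gives reaction energies of -34.8 kcal/mol for the 3-(trifluoromethyl)phenyl member and -39.5 kcal/mol for the cyclobutyl member.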